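`CC/[CH:8]=[CH:3]/[CH:7]=[CH2:4].N#C[C:6]#[CH:5]>>CC[C@H:8]1[CH:3]=[CH:7][CH2:4][C:6](C#N)=[CH:5]1`

`O=[N+]([O-])/[CH:8]=[CH:3]/[CH:7]=[CH2:4].N#C[C:6]#[CH:5]>>N#C[C:6]1=[CH:5][C@H:8]([N+](=O)[O-])[CH:3]=[CH:7][CH2:4]1`

The two reactions drawn here belong to one class: read from left to right, each is a Diels-Alder reaction with an alkyne as the dienophile.

The ethyl member and the nitro member share the same alkyne: C5 carries a hydrogen, C6 carries a cyano group, and a triple bond joins the two. They also share the same four-carbon diene chain, which runs C8, C3, C7, C4, with double bonds at C3-C8 and C4-C7 and a single bond at C7-C3. C4 is a bare methylene end.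

The bond work is the same in both. Two bonds form, C4-C6 and C8-C5, and they close a six-membered ring. No atom leaves, and no bond breaks outright. C3-C8 drops to a single bond, and so does C4-C7. C7-C3 rises to a double bond, and C6-C5 drops to a double bond.

The one change is the group on C8: an ethyl group in the ethyl member, a nitro group in the nitro member. It sits directly on C8, an atom that gains a new bond, at the diene end opposite C4.

Each product is a ring carrying that group on C8 and the cyano group on C6. C8 is drawn there as a stereocentre between C3 and C5, and C4 as a ring methylene between C7 and C6.

A gap is called only where it is larger than 1.0 kcal/mol; the barriers are given in electronic energy, in the gas phase; the geometries come from B3LYP-D3(BJ)/def2-SVP for both levels; either member's barrier starts from the separated molecules.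

At M06-2X/def2-TZVP the calculation gives 18.6 kcal/mol for the ethyl member and 19.9 kcal/mol for the nitro member; the ethyl member's is the lower by 1.3 kcal/mol.

At ωB97M-V/def2-TZVP, the ethyl member has a barrier of 19.0 kcal/mol and the nitro member one of 20.4 kcal/mol, a gap of 1.4 kcal/mol with the ethyl member as the lower.

From M06-2X/def2-TZVP to ωB97M-V/def2-TZVP the ethyl member's barrier moves by +0.4 kcal/mol and the nitro member's by +0.5 kcal/mol; taken as the nitro member's barrier less the ethyl member's, the gap is +1.3 kcal/mol at M06-2X/def2-TZVP and +1.4 kcal/mol at ωB97M-V/def2-TZVP, a move of 0.1 kcal/mol.

For the 248 pairs counted in this class, which 278 reactions make up, a barrier's move has a median size of 0.4 kcal/mol, a gap's move one of 0.2 kcal/mol, and eight of ten gaps move by no more than 0.4 kcal/mol; where the gap is called at M06-2X/def2-TZVP, in 150 pairs, the order holds at ωB97M-V/def2-TZVP in 142, turns in none and is too close to call in 8; this pair is one of those counted.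

Should a further pair of this class come up, the estimate of the gap at ωB97M-V/def2-TZVP is the gap at M06-2X/def2-TZVP, to within 0.4 kcal/mol in eight cases of ten; against a gap's 0.2 kcal/mol, a barrier's own median move is 0.4 kcal/mol: twice as much or more; the 0.4 kcal/mol comes from the spread of the gaps' moves and says nothing of the error of either level.

Here the gap moves by 0.1 kcal/mol, which is within the allowance of 0.4 kcal/mol; and the order stands: the lower barrier is the ethyl member's at M06-2X/def2-TZVP and at ωB97M-V/def2-TZVP.

How often such an estimate holds was counted on some computed cases of the class; for further cases it may hold less often.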